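`CC/[CH:4]=[N+:8](/C)[CH2-:5].COC[N:6]=[CH2:1]`

The ring to watch has five atoms: C4, N8, C5, C1 and N6. The step as drawn: `CC/[CH:4]=[N+:8](/C)[CH2-:5].COC[N:6]=[CH2:1]>>CC[C@H:4]1[N:8](C)[CH2:5][CH2:1][N:6]1COC`. The step drawn here, read from left to right, is a 1,3-dipolar cycloaddition of an azomethine ylide to an imine. Partner A is `[CH2-:5]/[N+:8](C)=[CH:4]\CC`, which bears C4, C5 and N8, and partner B is `[CH2:1]=[N:6]COC`, which bears C1 and N6.

Reading partner A: C4 carries the ethyl group and a hydrogen, N8 carries a methyl group and is drawn with a plus sign, and C5 is a methylene end drawn with a minus sign. Reading partner B: N6 carries the methoxymethyl group, and C1 is a methylene end. Two bonds form, C4-N6 and C5-C1. C4-N8 drops to a single bond, and so does N6-C1. Open questions: how far apart are the new bonding atoms at the saddle point, which partner hands over electrons, what does bending each partner into shape cost, and how high is the climb?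

The saddle point is endo in shape and has 2.44 Å for C4-N6 and 2.30 Å for C5-C1 at the transition state. For scale, the product end has a C4-N6 distance of 1.47 Å at the product end of the path and a C5-C1 distance of 1.53 Å.

By bond order is meant the Wiberg bond order in the IAO basis, by charge the IAO charge, at B3LYP-D3(BJ)/def2-SVP. How far has each new bond come? The saddle point has C4-N6 with a bond order of 0.21 at the transition state and C5-C1 with a bond order of 0.34. In terms of progress, C4-N6 stands at 16% of its change in bond order, and C5-C1 stands at 27% of its change in bond order. The two forming bonds have made 21% of their change in bond order on average, and the transition state is early. Along the whole path, the path has a single stage.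

Which way do electrons go? At the saddle point, partner A has given up 0.24 e of charge at the transition state, and partner B has taken up 0.24 e of charge at the transition state.

Now the energies. The setting, unless another is named: free energy (low modes after Grimme, 1 M), ωB97M-V/def2-TZVP//B3LYP-D3(BJ)/def2-SVP, the gas phase, with a barrier measured from the complex of the two partners. The frontier orbitals bear on the direction of electron flow: the gap from the HOMO of partner A to the LUMO of partner B at B3LYP-D3(BJ)/def2-SVP, 3.5 eV, is smaller than the gap from the HOMO of partner B to the LUMO of partner A at B3LYP-D3(BJ)/def2-SVP, 7.0 eV. What does the bending cost? Here the electronic distortion energy of partner A at B3LYP-D3(BJ)/def2-SVP in the gas phase, 8.0 kcal/mol, is larger than that of partner B, 6.1 kcal/mol. Once bent, the partners have an electronic interaction energy of -21.8 kcal/mol between the two distorted partners at the transition state at B3LYP-D3(BJ)/def2-SVP in the gas phase.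

How high is the climb? The calculation gives a barrier of 3.8 kcal/mol at ωB97M-V/def2-TZVP//B3LYP-D3(BJ)/def2-SVP in the gas phase, in free energy (low modes after Grimme, 1 M), above the complex of the two partners. The computed step ends with a reaction energy of -52.5 kcal/mol at ωB97M-V/def2-TZVP//B3LYP-D3(BJ)/def2-SVP in the gas phase, in free energy (low modes after Grimme, 1 M), between the minima at the two ends of the path.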